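In `Fc1c(F)c(F)c([C:6]#[N+:8][S-:2])c(F)c1F.CS[C:1]#[C:5]C>>CS[c:1]1[c:6](-c2c(F)c(F)c(F)c(F)c2F)[n:8][s:2][c:5]1C`, C6 carries a benzene ring bearing five fluorine atoms and is joined through N8, with its formal positive charge, to S2, which has the formal negative charge. On the other partner, C1 of the alkyne carries a methylthio group and C5 a methyl group. Two bonds must form, C6-C1 and S2-C5. The product as drawn holds a ring of five atoms, in which sulfur and nitrogen are neighbours and the fluorinated ring, the methylthio group and the methyl group stand on its three carbons. As drawn, from left to right, this step is a 1,3-dipolar cycloaddition of a nitrile sulfide to an alkyne.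

How high is the barrier of this step, and from which starting point is that height counted? And how far does the number move when the geometries stay and the level of theory is exchanged? Energies are given in electronic energy at ωB97M-V/def2-TZVP//B3LYP-D3(BJ)/def2-SVP in the gas phase, unless something else is named, and a barrier is counted from the separated molecules. On that convention the calculation finds a 9.1 kcal/mol barrier in electronic energy above the separated molecules at ωB97M-V/def2-TZVP//B3LYP-D3(BJ)/def2-SVP in the gas phase.

A second starting point lies at the reactant end of the path, in the complex that the two molecules form. Here the same saddle point carries an 18.4 kcal/mol barrier in electronic energy above the complex of the two partners at ωB97M-V/def2-TZVP//B3LYP-D3(BJ)/def2-SVP in the gas phase. How far apart do the two zeros lie at the level on which the geometries were optimised? Counted from the complex of the two partners the barrier in electronic energy at B3LYP-D3(BJ)/def2-SVP in the gas phase is 12.7 kcal/mol higher than counted from the separated molecules. Keep basis-set superposition in mind: with a double-zeta basis, partners that sit close use each other's basis functions, so the complex and the saddle point both come out a few kcal/mol too low relative to the separated molecules.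

What do other levels make of the same structures? With the saddle point and the minima on both sides kept as optimised at B3LYP-D3(BJ)/def2-SVP, the barrier in electronic energy above the separated molecules in the gas phase comes to 5.9 kcal/mol at B3LYP-D3(BJ)/def2-SVP, 10.0 kcal/mol at M06-2X/6-311+G(d,p), 5.6 kcal/mol at PBE0-D3(BJ)/def2-SVP, 9.9 kcal/mol at ωB97X-D/def2-SVP and 9.1 kcal/mol at ωB97M-V/def2-TZVP. Three of these levels come with a direct comparison against the level of the geometries. Set against B3LYP-D3(BJ)/def2-SVP, M06-2X/6-311+G(d,p)//B3LYP-D3(BJ)/def2-SVP raises the barrier, counted from the separated molecules, by 4.1 kcal/mol, both in electronic energy in the gas phase. Next in the same comparison, set against B3LYP-D3(BJ)/def2-SVP, ωB97X-D/def2-SVP//B3LYP-D3(BJ)/def2-SVP raises the barrier, counted from the separated molecules, by 4.0 kcal/mol, both in electronic energy in the gas phase. For the remaining one, set against B3LYP-D3(BJ)/def2-SVP, PBE0-D3(BJ)/def2-SVP//B3LYP-D3(BJ)/def2-SVP moves the barrier, counted from the separated molecules, by 0.4 kcal/mol, which counts as about the same, both in electronic energy in the gas phase.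

Where does the step lead? The step ends with a -79.5 kcal/mol reaction energy in electronic energy between the minima at the two ends of the path at ωB97M-V/def2-TZVP//B3LYP-D3(BJ)/def2-SVP in the gas phase. The optimisation level gives a -67.2 kcal/mol reaction energy in electronic energy between the minima at the two ends of the path at B3LYP-D3(BJ)/def2-SVP in the gas phase.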